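`[CH:7]#[N+:3][NH-:8].COC[C:5]#[N:2]`

Bonds to make: C7-N2 and N8-C5, in `[CH:7]#[N+:3][NH-:8].COC[C:5]#[N:2]>>COC[c:5]1[nH:8][n:3][cH:7][n:2]1`; none has to be broken outright.

The step drawn here, read from left to right, is a 1,3-dipolar cycloaddition of a nitrile imine to a cyano group.

The nitrile imine `[CH:7]#[N+:3][NH-:8]` is a chain of three heavy atoms: C7, carrying one hydrogen, is triple-bonded to N3, which bears the formal plus charge, and N3 is singly bonded to N8, which carries one hydrogen and the formal minus charge. The other molecule, `COC[C:5]#[N:2]`, has its cyano group, C5 triple-bonded to N2, on a methylene that also holds a methoxy group. The product `COC[c:5]1[n:2][cH:7][n:3][nH:8]1` is a five-membered ring, running C5, N8, N3, C7, N2. C7-N3 and N2-C5, both triple in the reactants, are ring bonds there, and the product carries no formal charges.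

All barriers rest on electronic energies from B3LYP-D3(BJ)/def2-SVP; nothing was optimised in a solvent model: the gas-phase geometries are kept, and the energy in such a model is computed on them as they are; as its zero a barrier has the separated molecules. This step has a barrier of 4.4 kcal/mol in the gas phase and one of 6.9 kcal/mol in a conductor-like polarizable continuum model of toluene: a change of +2.5 kcal/mol. Looking at all 48 counted steps of this class, a median shift of +2.1 kcal/mol is found, and a span of +1.2 kcal/mol to +2.6 kcal/mol for eight of ten; this step, itself counted, lies within that span. When a further step of the class is taken up, the class's rule gives that step's barrier in the conductor-like model of toluene as the one in the gas phase plus 2.1 kcal/mol, plus or minus 0.9 kcal/mol, the span's greatest distance from the median; the margin tells how well the one medium's barrier can stand in for the other's, nothing on the continuum model's accuracy. With this step's own numbers the rule reads 4.4 kcal/mol plus 2.1 kcal/mol, or 6.5 kcal/mol; the calculation in the conductor-like model of toluene gives 6.9 kcal/mol, a distance of 0.4 kcal/mol, inside the margin; the barrier in the gas phase, left as it is, lies 2.5 kcal/mol from the value computed in the conductor-like model of toluene.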